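Methoxycarbonyloxy member: `[Cl:2][C:7][Cl:4].COC(=O)OC(C)(C)[C:5]#[CH:8]>>COC(=O)OC(C)(C)[C:5]1=[CH:8][C:7]1([Cl:2])[Cl:4]`. 3-nitrophenyl member: `[Cl:2][C:7][Cl:4].CC(C)(c1cccc([N+](=O)[O-])c1)[C:5]#[CH:8]>>CC(C)(c1cccc([N+](=O)[O-])c1)[C:5]1=[CH:8][C:7]1([Cl:2])[Cl:4]`.

The pair shown is made of two reactions of a single class: each time, from left to right as drawn, an addition of a singlet carbene to an alkyne (a cyclopropene forms).

The single change between the two structures: the methoxycarbonyloxy member carries a methoxycarbonyloxy group at the spot where the 3-nitrophenyl member carries a 3-nitrophenyl group. Now the two sides, told once for both members. The left-hand side has two molecules. One is dichlorocarbene, whose carbon C7 holds the two chlorines Cl2 and Cl4. The other is a terminal alkyne with C5 and C8 as its triple-bonded carbons: C8 carries the hydrogen, and C5 carries a carbon with two methyl groups. The right-hand side has one molecule, a cyclopropene with a three-membered ring. Its ring atoms are C5, C7 and C8. Two new bonds are there: C7-C8 and C7-C5. C8-C5 is drawn triple on the left-hand side and double on the right-hand side. No bond between any two atoms is gone.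

Where the changed group sits: on the carbon with the two methyl groups. In the methoxycarbonyloxy member it is joined there through an oxygen, in the 3-nitrophenyl member through a ring carbon of the phenyl, with the nitro group meta to that ring carbon. On the left-hand side that carbon is bonded to the alkyne carbon C5, which puts the group one carbon away from C5, next to an atom whose bonds change. On the right-hand side that carbon is bonded to the ring atom C5, and the group again stands one carbon away from C5.

The reaction energies compared come from the single level B3LYP-D3(BJ)/def2-SVP, for the gas phase; reactants and products keep the structures optimised at B3LYP-D3(BJ)/def2-SVP, where their harmonic frequencies are computed as well; for both members the reaction energy is taken between the separate, relaxed molecules of the two sides, right-hand side less left-hand side; a difference of 1.0 kcal/mol or less is too close to call; above that, the lower reaction energy is the more negative or less positive one; in the free energies the temperature is 298.15 K and each molecule is an ideal gas at 1 atm; two molecules end as one in both reactions: translation and rotation are given up for vibration, a loss of entropy that the free energy counts and the electronic energy does not.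

Taken in electronic energy, the reaction energy is -75.6 kcal/mol in the methoxycarbonyloxy member's case and -74.2 kcal/mol in the 3-nitrophenyl member's; the two differ by 1.4 kcal/mol, with the methoxycarbonyloxy member the lower.

In free energy the methoxycarbonyloxy member shows a reaction energy of -59.3 kcal/mol, the 3-nitrophenyl member one of -58.1 kcal/mol; the difference comes to 1.2 kcal/mol, and the lower value belongs to the methoxycarbonyloxy member.

The difference, the 3-nitrophenyl member's reaction energy less the methoxycarbonyloxy member's, is what a formal exchange would cost or give: the 3-nitrophenyl member's reaction forwards together with the methoxycarbonyloxy member's backwards.

From electronic energy to free energy, +16.3 kcal/mol is the shift of the methoxycarbonyloxy member's reaction energy and +16.1 kcal/mol that of the 3-nitrophenyl member's; the difference between the two changes by 0.2 kcal/mol, from +1.4 kcal/mol to +1.2 kcal/mol.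

In this class, where 249 pairs of 147 reactions are counted, a reaction energy shifts by 15.8 kcal/mol in the median, a difference by 0.4 kcal/mol (sizes only); eight in ten differences change by 0.8 kcal/mol at most; of 101 pairs with a lower member in electronic energy, that member is still the lower in free energy in 63, the other one in none, and the call is too close in 38; this pair was itself counted for the class.

Given a further pair from this class, the difference in electronic energy serves as the estimate in free energy, to within 0.8 kcal/mol eight times out of ten; the lower member stays the lower in 63 of 101 pairs that can be ranked; one reaction energy alone shifts by 15.8 kcal/mol in the median, at least double the 0.4 kcal/mol of a difference; the counts compare one setting with the other and give no verdict on the harmonic treatment.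

For this pair the rule is off by 0.2 kcal/mol, a miss within the 0.8 kcal/mol that covers eight pairs in ten; and the methoxycarbonyloxy member keeps the lower reaction energy from electronic energy to free energy.

How often such an estimate holds was counted on some computed cases of the class; for further cases it may hold less often.

With the geometries unchanged, a better level, ωB97M-V/def2-TZVP, gives electronic reaction energies of -69.2 kcal/mol for the methoxycarbonyloxy member and -68.0 kcal/mol for the 3-nitrophenyl member.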